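The reaction `CC(C)(C)Oc1cccc(-[c:6]2[n:3][s:7][c:2](=O)[o:8]2)c1>>CC(C)(C)Oc1cccc([C:6]#[N+:3][S-:7])c1.O=[C:2]=[O:8]` turns on two bonds, C6-O8 and S7-C2, and both break.

The step drawn here, read from left to right, is a loss of carbon dioxide from a 1,3,4-oxathiazol-2-one to a nitrile sulfide.

What is the molecule on the left? It is built on a five-membered ring of one nitrogen, one sulfur, one oxygen and two carbons. Around that ring the labels run C6, N3, S7, C2, O8, and O8 closes back to C6. C2 carries an exocyclic oxygen, which makes it a carbonyl carbon. C6 carries a phenyl ring, and that phenyl ring has a tert-butoxy group meta to C6.

What stands on the right? There are two molecules. One is the nitrile sulfide `CC(C)(C)Oc1cccc([C:6]#[N+:3][S-:7])c1`, an open chain of C6, N3 and S7 on the aryl group, drawn with a formal positive charge on N3 and a formal negative charge on S7. The other is carbon dioxide, `O=[C:2]=[O:8]`, made of C2, O8 and the exocyclic oxygen, with C2 in the middle.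

Which bonds are new? No pair of labelled atoms is joined on the right that stands apart on the left. The new features are ones of drawn order. C2-O8 rises to a double bond. C6-N3 rises to a triple bond.

What surrounds the atoms that lost a partner? C6 has N3 and the aryl carbon as its two neighbours. S7 has N3 as its one neighbour and stands at the end of the chain.

A reaction energy is the difference between the separate, relaxed molecules of the two sides; all energies are electronic energies in the gas phase; the two levels differ in how the energy is computed, not in the structures: the geometries are those of B3LYP-D3(BJ)/def2-SVP. For this step the calculation gives a reaction energy of 17.2 kcal/mol at M06-2X/def2-TZVP and of 21.8 kcal/mol at ωB97M-V/def2-TZVP: the reaction energy shifts by +4.6 kcal/mol. Within the class, over 261 counted steps, the shift has a median of +4.7 kcal/mol, eight of ten from +4.4 kcal/mol to +5.0 kcal/mol; among those counted, this step lies inside that span. Given a further step of the class, the class's rule gives that step's reaction energy at ωB97M-V/def2-TZVP as the one at M06-2X/def2-TZVP plus 4.7 kcal/mol, allowing 0.3 kcal/mol (how far that span reaches from its median); the margin is on the shift between the two levels alone, not on how accurate either level is. On this step: 17.2 kcal/mol plus 4.7 kcal/mol gives 21.9 kcal/mol, where ωB97M-V/def2-TZVP gives 21.8 kcal/mol; the difference, 0.1 kcal/mol, is inside the margin.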